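`FC(F)[C:3]#[N+:7][CH-:1]/[CH:9]=[CH:4]\[CH3:2]`

A difluoromethyl group sits on C3, and C2 is a methyl group on C4, in the reaction `FC(F)[C:3]#[N+:7][CH-:1]/[CH:9]=[CH:4]\[CH3:2]>>FC(F)/[CH:3]=[N:7]/[CH:1]=[CH:9]\[CH:4]=[CH2:2]`.

As drawn, from left to right, this step is a [1,6] shift of hydrogen from a methyl group, cis to the dipole on the far carbon of the vinyl group, to the nitrile carbon of a C-vinyl nitrile ylide, giving a 2-azatriene.

What lies between the two reacting carbons? C3 is joined through N7 to C1, C1 to C9, and C9 by a double bond to C4. The formal charges stand on N7, positive, and on C1, negative. C1, C9 and C4 each bear one hydrogen.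

Which bonds change between the named atoms? H2-C2 breaks and H2-C3 forms. C2-C4 rises to a double bond, C4-C9 drops to a single bond, C9-C1 rises to a double bond, and C3-N7 drops from a triple to a double bond.

What is new in the product? C3 now bears the former H2 beside the difluoromethyl group, C2 is a methylene end, and the drawn structure is neutral.

Electronic energies in the gas phase, barriers from the reactant at its lowest located minimum; both levels on geometries from B3LYP-D3(BJ)/def2-SVP.

+2.2 kcal/mol: by so much this step's barrier moves from B3LYP-D3(BJ)/def2-SVP, 12.4 kcal/mol, to B3LYP-D3(BJ)/def2-TZVP, 14.6 kcal/mol.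

The moves of 166 steps computed alike in its class have the median +1.4 kcal/mol; eight of ten of those steps lie between +1.1 kcal/mol and +1.7 kcal/mol: this step lies over the upper end of that span.

In eight of ten or more of these steps the class's median, added to the barrier at B3LYP-D3(BJ)/def2-SVP, gave the barrier at B3LYP-D3(BJ)/def2-TZVP to within 0.3 kcal/mol: on a next step of the class computed alike allow for that much.

By themselves this step's two barriers differ by 2.2 kcal/mol; adding the median gives 13.8 kcal/mol and leaves 0.8 kcal/mol: outside the allowance.

This step is one of the 166 steps counted.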